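What happens, bond by bond, in the step `C[C:4](C)=[O+:6][O-:1].COC(=O)CC[NH2:3]>>COC(=O)CC[NH:3][C:4](C)(C)[O:6][OH:1]`, and what does the step cost?

Two bonds have to form, C4-N3 and O1-H3, and one has to break, N3-H3, while C4-O6 drops to a single bond. As drawn, from left to right, this step is an addition of an N-H bond across a carbonyl oxide. Partner A is `C[C:4](C)=[O+:6][O-:1]`, which bears O1, C4 and O6, and partner B is `COC(=O)CC[NH2:3]`, which bears N3 and H3. C4 carries two methyl groups and is double-bonded to O6, which bears a formal positive charge. O6 is joined to O1, which bears a formal negative charge. N3 carries H3, a second hydrogen and a chain of two methylene groups that ends in the methyl ester group. H3 has to travel from N3 to O1, and O1 stands two bonds away from C4.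

Three questions are open. How far has each bond come at the transition state? Which partner gives electrons? What does it cost to bend each partner into shape?

The saddle point has a single imaginary frequency of 172i cm-1 and shows 2.14 Å for C4-N3 and 1.87 Å for O1-H3 and 1.04 Å for N3-H3 at the transition state. For scale, the ends of the path have a C4-N3 distance of 1.46 Å at the product end of the path, an O1-H3 distance of 0.99 Å and an N3-H3 distance of 1.03 Å at the reactant end of the path. Which atoms move in the imaginary mode? There, C4-N3 makes up 63% of the stretching of the three forming and breaking bonds in the imaginary mode, O1-H3 makes up 37% of the stretching of the three forming and breaking bonds in the imaginary mode, and N3-H3 makes up 0% of the stretching of the three forming and breaking bonds in the imaginary mode.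

To put the progress of each bond on one scale: bond orders are Wiberg bond orders in the IAO basis and charges are IAO charges, at B3LYP-D3(BJ)/def2-SVP. C4-N3 stands at 29% of its change in bond order at the transition state, O1-H3 stands at 8% of its change in bond order, and N3-H3 stands at 8% of its change in bond order. Ranking the bonds, at the transition state, C4-N3 is further along than O1-H3, and N3-H3 and O1-H3 are about equally far along at the transition state. Where does this point lie between the two ends? The transition state is early.

Now the flow of electrons. Partner B has given up 0.18 e of charge at the transition state, and partner A has taken up 0.18 e of charge at the transition state. At the nitrogen, the path runs from N3 with a charge of -0.57 e at the reactant end of the path to N3 with a charge of -0.46 e at the transition state.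

The remaining questions concern energy. The setting, unless another is named: free energy (harmonic, 1 M), ωB97M-V/def2-TZVP//B3LYP-D3(BJ)/def2-SVP, the gas phase, with a barrier measured from the complex of the two partners. For the cost of bending the partners, the calculation compares their distortions: the electronic distortion energy of partner A at B3LYP-D3(BJ)/def2-SVP in the gas phase, 11.9 kcal/mol, is larger than that of partner B, 1.3 kcal/mol. Set beside these costs stands an electronic interaction energy of -22.1 kcal/mol between the two distorted partners at the transition state at B3LYP-D3(BJ)/def2-SVP in the gas phase.

How high is the step? The calculation gives a barrier of 4.8 kcal/mol above the complex of the two partners, in free energy (harmonic, 1 M) at ωB97M-V/def2-TZVP//B3LYP-D3(BJ)/def2-SVP in the gas phase. Where does the step end? Its balance is a reaction energy that comes to -30.5 kcal/mol between the minima at the two ends of the path, in free energy (harmonic, 1 M) at ωB97M-V/def2-TZVP//B3LYP-D3(BJ)/def2-SVP in the gas phase.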